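I start with what the forecaster could see. It had the structures, the bonds that change, the level and the medium. It had no number from the calculation: no energy, no length, no charge. I lay out the same drawing: `C[C:1](C1CCC1)=[CH2:4].C[C:8](=[O:7])[O:5][OH:10]>>C[C@:1]1(C2CCC2)[CH2:4][O:10]1.C[C:8]([OH:7])=[O:5]`. As drawn, from left to right, this step is an epoxidation of an alkene by a peracid (the Prilezhaev reaction). Partner A is `[CH2:4]=[C:1](C)C1CCC1`, which bears C1 and C4, and partner B is `C[C:8](=[O:7])[O:5][OH:10]`, which bears O5, O7, C8, H10 and O10.

I read the structures myself before anything else. C1 carries a methyl group and a cyclobutyl ring. C4 is a methylene end. The double bond joins these two carbons. On the other molecule, O10 is the end of the peroxide chain and carries H10. O5 links O10 to C8. O7 is the carbonyl oxygen on C8. Three bonds form: C4-O10, C1-O10 and H10-O7. Two bonds break: O10-H10 and O10-O5. So O10 ends up on both alkene carbons, and H10 ends up on O7. That much is certain from the drawing alone.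

Now the forecaster's reasoning. The forecaster reasoned that the methyl and cyclobutyl groups would push electron density into the double bond. It reasoned that this would speed attack by the electrophilic oxygen. The forecaster thought that bringing two molecules together should push the free-energy barrier above the electronic one. The forecaster expected the hydrogen to stay largely bound to O10 at the transition state. It reasoned that O10-H10 would be only mildly stretched and that H10-O7 would still be long. The forecaster concluded that the transition state would be early since the peroxide bond should be only partly broken and the new carbon-oxygen bonds should be far from formed.

I turn to the calculation, and I take the energy first. Unless something else is named, barriers are counted from the separated molecules and given in free energy (low modes after Grimme, 1 atm), in the gas phase, at ωB97M-V/def2-TZVP//B3LYP-D3(BJ)/def2-SVP. The saddle point comes with a barrier of 7.5 kcal/mol at B3LYP-D3(BJ)/def2-SVP in the gas phase, in electronic energy, above the separated molecules. I split that climb by partner. The 1.6 kcal/mol of electronic energy to distort partner A, the 26.9 kcal/mol of electronic energy to distort partner B and the electronic interaction energy of -21.0 kcal/mol between them add up to the barrier of 7.5 kcal/mol in electronic energy above the separated molecules at B3LYP-D3(BJ)/def2-SVP in the gas phase. I want the two partners side by side. The electronic distortion energy of partner B at B3LYP-D3(BJ)/def2-SVP in the gas phase, 26.9 kcal/mol, is larger than that of partner A, 1.6 kcal/mol. Now the headline figure. Next comes a barrier of 32.2 kcal/mol at ωB97M-V/def2-TZVP//B3LYP-D3(BJ)/def2-SVP in the gas phase, in free energy (low modes after Grimme, 1 atm), above the separated molecules. The blind forecast of 20.0 kcal/mol for the barrier in free energy (low modes after Grimme, 1 atm) above the separated molecules at ωB97M-V/def2-TZVP//B3LYP-D3(BJ)/def2-SVP in the gas phase was 12.2 kcal/mol too low. For the full step I get a reaction energy of -50.2 kcal/mol at ωB97M-V/def2-TZVP//B3LYP-D3(BJ)/def2-SVP in the gas phase, in free energy (low modes after Grimme, 1 atm), between the separate, relaxed molecules of the two sides.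

Now the geometry of the saddle point. I follow the proton to its new partner. The calculation places H10-O7 at 1.66 Å at the transition state. The forecast of 1.70 Å for H10-O7 was 0.04 Å too long, which counts as a hit. I go back to the bond that H10 has to leave. The path opens with O10-H10 at 0.99 Å at the reactant end of the path, and the saddle point has O10-H10 at 1.00 Å at the transition state. The forecast of 1.00 Å for O10-H10 was exactly right, which counts as a hit. The peroxide bond is next. It runs from O10-O5 at 1.43 Å at the reactant end of the path to O10-O5 at 1.84 Å at the transition state. Then the two new carbon-oxygen contacts. C1-O10 at the transition state, 2.21 Å, is longer than C4-O10, 2.04 Å.

I move from lengths to bond orders and charges. By bond order is meant the Wiberg bond order in the IAO basis, by charge the IAO charge, at B3LYP-D3(BJ)/def2-SVP. The two carbons again: the bond order of C1-O10 at the transition state, 0.22, is smaller than that of C4-O10, 0.34. Now the charge between the molecules. Partner A has given up 0.35 e of charge at the transition state, and partner B has taken up 0.35 e of charge at the transition state. I check the frontier orbitals as well. The gap from the HOMO of partner B to the LUMO of partner A at B3LYP-D3(BJ)/def2-SVP, 8.3 eV, is larger than the gap from the HOMO of partner A to the LUMO of partner B at B3LYP-D3(BJ)/def2-SVP, 6.2 eV.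

The last question is where the saddle point stands on the path. How far has each bond come? On the carbon side, C4-O10 has made 36% of its change in bond order at the transition state, and C1-O10 has made 24% of its change in bond order. On the proton's side, H10-O7 has made 12% of its change in bond order, and O10-H10 has made 7% of its change in bond order. Along the path H10-O7 and O10-H10 change together. That leaves the peroxide bond: O10-O5 has made 47% of its change in bond order at the transition state. On average the several forming and breaking bonds stand at 25% of their change in bond order. The blind forecast that the transition state would be early holds: the transition state is early.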